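The forecaster could see the two reactants, `C=[CH:2]O` and `N=[C:9](N)[NH2:3]`, the two products, `[H]/N=[C:9](\N)[C:2](=C)O` and `[NH3:3]`, and the list of bonds that change. It could see no energy, no length and no bond order of the calculation.

As drawn, C2 carries the hydroxyl group, a double bond to a methylene end, and H2. C9 carries three nitrogen atoms, among them the amino nitrogen N3. Between reactants and products, C9-C2 forms and N3-H2 forms, while C2-H2 breaks and C9-N3 breaks. The four reacting atoms make a ring of four atoms at the transition state.

The forecaster reasoned that a ring this small would be costly to reach. It argued that the vinylic bond from C2 to H2 should be strong and should find no activation in this molecule. The forecaster thought that the nucleophilic site of the enol would be the terminal carbon and that C2 would be a poor one. It judged that the three nitrogen atoms conjugated with C9 should make that carbon a weak electrophile, and it expected the loss of N3 to give up part of that stabilisation. From these reasons the forecaster concluded that the barrier should be very high.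

The forecaster assumed that the bonds traded would be of nearly equal worth, and it inferred that the transition state should be central. For the geometry, the forecaster pictured N3 as substantially detached from C9, so that its lone pair could reach H2. It expected C9 to approach a four-coordinate arrangement, which would let the bond to C2 be partly made before N3 had left. Both heavy-atom bonds were expected at intermediate lengths.

The saddle point and the energies are the RGD1 data set's: electronic energies at B3LYP-D3/TZVP in the gas phase, each side as the set optimised it, each molecule on its own. The set assigned the saddle point to this reaction with a trained classifier and reports no path followed from it at a DFT level. Bond orders (Wiberg, IAO basis) and IAO charges are ours, at B3LYP-D3(BJ)/def2-SVP on the set's geometries.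

The geometry of the four-atom ring comes before the energies. The optimised saddle point has C9-C2 at 2.30 Å at the transition state. For this new carbon-carbon contact, the forecast of 1.85 Å for C9-C2 was 0.45 Å too short. The bond from C9 to the departing nitrogen appears as C9-N3 at 1.53 Å. The forecast of 1.75 Å for C9-N3 was 0.22 Å too long. The hydrogen is placed by the remaining two distances, N3-H2 at 1.05 Å and C2-H2 at 1.96 Å.

The bond orders describe the same picture in another measure. On the two forming bonds: the bond order of N3-H2 at the transition state, 0.75, is larger than that of C9-C2, 0.27. On the two breaking bonds: the bond order of C9-N3 at the transition state, 0.82, is larger than that of C2-H2, 0.11. Expressed as shares of each bond's change, C9-C2 has made 27% of its change in bond order at the transition state, and C9-N3 has made 27% of its change in bond order. For the two bonds to hydrogen, N3-H2 has made 79% of its change in bond order, and C2-H2 has made 89% of its change in bond order. Over the whole ring, the four forming and breaking bonds have made 56% of their change in bond order on average, and the spread among the four is expressed by a synchronicity of 0.66 at the transition state. As to where the saddle point stands between the two sides, the blind forecast that the transition state would be central holds: this is a central transition state.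

The energies remain. The two sides are separated by a reaction energy that comes to -2.2 kcal/mol. The back reaction meets a reverse barrier above the separate products that comes to 71.3 kcal/mol. In the forward direction the calculation gives a barrier above the separate reactants that comes to 69.1 kcal/mol. Against this number, the blind forecast of 88.0 kcal/mol for the barrier was 18.9 kcal/mol too high.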